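Let us put on the board what the forecaster could see, and what not. It had the two reactants, `C[C:4](N)=[O:5]` and `C[NH:6][CH:1](C)[CH3:9]`, the two products, `C[CH:1]=[CH2:9]` and `C[C:4](N)([OH:5])[NH:6]C`, and the bonds that change. It had no length, no bond order and no energy from any calculation.

We read the drawing ourselves before we turn to its reasoning. N6 carries a methyl group and sits on C1, and C1 carries the methyl carbon C9 with the hydrogen H9. In the other reactant C4 is double bonded to O5 and carries an amino group and a methyl group. In the products N6-C4 forms and H9-O5 forms, while C9-H9 breaks and C1-N6 breaks. C4-O5 drops to a single bond, and C1-C9 rises to a double bond. The reacting atoms N6, C1, C9, H9, O5 and C4 form a ring of six atoms at the transition state.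

Now the forecast. The forecaster reasoned that the amino group on C4 stabilises the carbonyl group, so that C4 should be a poor place for N6 to add. It expected the tetrahedral product to have given up that stabilisation and one carbon-nitrogen single bond, with only the new pi bond of the alkene to set against the cost, but this tally is mistaken: N6-C4 replaces C1-N6, H9-O5 replaces C9-H9, and the bond given up is the pi bond of the carbonyl group. The forecaster concluded that the products should lie well above the reactants. It argued that such a step should have a transition state looking like the products, so that the breaking bonds would be far gone there. For C1-N6 the forecaster expected a strong stretch short of full cleavage, because it thought the positive character at C1 would be eased by the emerging double bond to C9. For C9-H9 it expected a clear elongation, with H9 pulled toward O5. For the barrier the forecaster reasoned from the lost stabilisation of the amide and from two heavy-atom bonds and one hydrogen having to change at once, and it expected a high value.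

Bond orders (Wiberg, IAO basis) and IAO charges are ours, at B3LYP-D3(BJ)/def2-SVP on the geometries of the RGD1 data set. The saddle point and the energies are that set's own: electronic energies at B3LYP-D3/TZVP in the gas phase, each side as the set optimised it, each molecule on its own. The set assigned the saddle point to this reaction with a trained classifier, and it reports no path followed from it at a DFT level.

We take the geometry of the ring before anything else. For the breaking bond to hydrogen the optimised saddle point has a C9-H9 distance of 1.48 Å at the transition state. The forecast of 1.35 Å for C9-H9 came out 0.13 Å too short, which counts as a hit. The partner of that hydrogen is O5, and we find an H9-O5 distance of 1.17 Å. Next the carbon-nitrogen bond that has to go, where the structure shows a C1-N6 distance of 1.81 Å. On that stretch: the forecast of 2.10 Å for C1-N6 came out 0.29 Å too long. The new carbon-nitrogen contact comes with an N6-C4 distance of 1.56 Å.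

How far has each bond come in bond order? For the breaking pair, the bond order of C1-N6 at the transition state, 0.61, is larger than that of C9-H9, 0.39. Expressed as shares, C9-H9 stands at 59% of its change in bond order at the transition state, and C1-N6 stands at 39% of its change in bond order. For the forming pair, N6-C4 stands at 83% of its change in bond order, and H9-O5 stands at 57% of its change in bond order. Around the hydrogen, at the transition state, C9-H9 and H9-O5 are about equally far along. Around the nitrogen, at the transition state, C1-N6 is less advanced than N6-C4. The two bonds that only change order carry a bond order of 1.10 for C4-O5 at the transition state and a bond order of 1.24 for C1-C9. Over the whole ring, the four forming and breaking bonds have made 60% of their change in bond order on average. As for where the saddle point sits between the two sides, the blind forecast that the transition state would be late does not hold: the saddle point is central.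

That leaves the energies. Between the two sides the data set has a reaction energy that comes to 25.3 kcal/mol. For the way back we read a reverse barrier above the separate products that comes to 33.4 kcal/mol. In the forward direction the saddle point stands at a barrier of 58.6 kcal/mol above the separate reactants. The blind forecast of 46.0 kcal/mol for the barrier came out 12.6 kcal/mol too low.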